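Start with what sits on the reacting atoms in `c1ccc([N+:7](=[CH2:1])[O-:8])cc1.N#C/[CH:6]=[CH:4]\C#N>>N#C[C@@H:6]1[CH2:1][N:7](c2ccccc2)[O:8][C@@H:4]1C#N`. C1 is a bare methylene end, carrying two hydrogens and joined to N7. N7 bears the phenyl ring and also carries O8, which is the other reacting end of that molecule. On the alkene, C4 and C6 are joined to each other and each carries one hydrogen and one cyano group.

The step drawn here, read from left to right, is a 1,3-dipolar cycloaddition of a nitrone to an alkene.

As drawn, C1-C6 forms and O8-C4 forms in the same step. C1-N7 drops to a single bond, and C6-C4 drops to a single bond. The product carries a five-membered ring made of three carbons, a nitrogen and an oxygen.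

From the structures alone, how hard should this be? The forecaster reasoned that the nitrone should donate into the low-lying empty orbital of the alkene. It reasoned that the cyano groups on C4 and C6 should lower the barrier compared with an unactivated alkene. The phenyl group on N7 was thought to dampen the reactivity slightly. For the overall change, the forecaster reasoned that trading two double bonds for two new single bonds should be strongly exothermic. It thought that the weak nitrogen-oxygen single bond and the lost conjugation of the cyano groups should temper that gain.

Before any energy, the convention: the level is ωB97M-V/def2-TZVP//B3LYP-D3(BJ)/def2-SVP in the gas phase, the energies are given in electronic energy and a barrier is counted from the separated molecules, unless something else is named. The calculation arrives at a barrier of 4.2 kcal/mol in electronic energy above the separated molecules at ωB97M-V/def2-TZVP//B3LYP-D3(BJ)/def2-SVP in the gas phase. The blind forecast of 14.0 kcal/mol for the barrier in electronic energy above the separated molecules at ωB97M-V/def2-TZVP//B3LYP-D3(BJ)/def2-SVP in the gas phase turned out 9.8 kcal/mol too high.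

A synthetic chemist should ask which kind of energy this figure is. The zero-point term brings a barrier of 5.7 kcal/mol in electronic energy with zero-point energy above the separated molecules at ωB97M-V/def2-TZVP//B3LYP-D3(BJ)/def2-SVP in the gas phase. Enthalpy comes next, with a barrier of 5.2 kcal/mol in enthalpy above the separated molecules at ωB97M-V/def2-TZVP//B3LYP-D3(BJ)/def2-SVP in the gas phase. At B3LYP-D3(BJ)/def2-SVP in the gas phase, enthalpy in place of electronic energy moves the barrier, counted from the separated molecules, by 1.0 kcal/mol: the two values count as about the same.

The figure to look at next is the one that ties a barrier to how fast a reaction can run at a given temperature and standard state. For this step the figure is a barrier of 18.1 kcal/mol in free energy (harmonic, 1 atm) above the separated molecules at ωB97M-V/def2-TZVP//B3LYP-D3(BJ)/def2-SVP in the gas phase. Handling the low modes after Grimme gives a barrier of 19.0 kcal/mol in free energy (low modes after Grimme, 1 atm) above the separated molecules at ωB97M-V/def2-TZVP//B3LYP-D3(BJ)/def2-SVP in the gas phase. A change of standard state gives a barrier of 16.2 kcal/mol in free energy (harmonic, 1 M) above the separated molecules at ωB97M-V/def2-TZVP//B3LYP-D3(BJ)/def2-SVP in the gas phase. With both changes in place, the calculation has a barrier of 17.2 kcal/mol in free energy (low modes after Grimme, 1 M) above the separated molecules at ωB97M-V/def2-TZVP//B3LYP-D3(BJ)/def2-SVP in the gas phase.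

That leaves where the step leads. The two sides show a reaction energy that comes to -33.2 kcal/mol in electronic energy between the separate, relaxed molecules of the two sides at ωB97M-V/def2-TZVP//B3LYP-D3(BJ)/def2-SVP in the gas phase. The blind forecast of -28.0 kcal/mol for the reaction energy in electronic energy between the separate, relaxed molecules of the two sides at ωB97M-V/def2-TZVP//B3LYP-D3(BJ)/def2-SVP in the gas phase turned out 5.2 kcal/mol too high. The path has a reaction energy that comes to -23.2 kcal/mol in electronic energy between the minima at the two ends of the path at ωB97M-V/def2-TZVP//B3LYP-D3(BJ)/def2-SVP in the gas phase. The geometry method gives a reaction energy that comes to -15.7 kcal/mol in electronic energy between the minima at the two ends of the path at B3LYP-D3(BJ)/def2-SVP in the gas phase.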